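In `c1coc(-c2c[c:6]([O:11][CH2:12][CH:9]=[CH2:3])[cH:2][cH:7][cH:5]2)n1` the oxygen O11 stands on ring carbon C6 and carries the allyl chain: C12 bonded to O11, then C9, then the methylene end C3. An oxazole ring sits on the benzene ring, meta to C6. Both ring neighbours of C6 bear hydrogen. One of them is C2, para to the carbon that carries the oxazole. The same molecule, labelled for the other side as `c1coc(-[c:1]2[cH:5]cc[c:6]([O:11][CH2:12][CH:9]=[CH2:3])[cH:8]2)n1`, shows the second neighbour, C8, which lies between C6 and C1. Here C1 is the carbon that carries the oxazole.

Either neighbour can receive C3. Drawn for C2, the change is `c1coc(-c2c[c:6]([O:11][CH2:12][CH:9]=[CH2:3])[cH:2][cH:7][cH:5]2)n1>>C1=C(c2ncco2)[CH:5]=[CH:7][C@H:2]([CH2:3][CH:9]=[CH2:12])[C:6]1=[O:11]`; drawn for C8, it is `c1coc(-[c:1]2[cH:5]cc[c:6]([O:11][CH2:12][CH:9]=[CH2:3])[cH:8]2)n1>>C1=C[CH:5]=[C:1](c2ncco2)[C@H:8]([CH2:3][CH:9]=[CH2:12])[C:6]1=[O:11]`. In each case O11-C12 breaks, C6-O11 rises to a double bond, C12-C9 rises to a double bond and C9-C3 drops to a single bond. The carbocycle stays six-membered and now holds a ketone at C6.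

Paths 1 and 2 close C2-C3; paths 3 and 4 close C8-C3. Each pair then divides by shape at the saddle point: paths 1 and 3 go through a chair, paths 2 and 4 through a boat. The drawn products of the two paths in a pair are mirror images, but the sense drawn for the new stereocentre is arbitrary: each path gives both enantiomers.

Next come the saddle points. By bond order is meant the Wiberg bond order in the IAO basis, at B3LYP-D3(BJ)/def2-SVP. How far have the two bonds come at each one? The C2 side opens with the boat of path 2, where the saddle point shows 2.26 Å for C2-C3 and 2.19 Å for O11-C12 at the transition state of path 2. There, C2-C3 stands at 37% of its change in bond order, and O11-C12 stands at 73% of its change in bond order. On the C8 side, the boat of path 4 shows 2.25 Å for C8-C3 and 2.16 Å for O11-C12 at the transition state of path 4. There, C8-C3 stands at 37% of its change in bond order, and O11-C12 stands at 71% of its change in bond order. The chair of path 3 shows 2.18 Å for C8-C3 and 2.09 Å for O11-C12 at the transition state of path 3. There, C8-C3 stands at 40% of its change in bond order, and O11-C12 stands at 67% of its change in bond order. The chair of path 1 shows 2.19 Å for C2-C3 and 2.12 Å for O11-C12 at the transition state of path 1. There, C2-C3 stands at 40% of its change in bond order, and O11-C12 stands at 69% of its change in bond order. In the calculation, the transition state is central in all four paths.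

How high does each saddle point stand? What follows is electronic energy at ωB97M-V/def2-TZVP on geometries from B3LYP-D3(BJ)/def2-SVP in the gas phase, with each barrier counted from the reactant at its lowest located minimum, wherever nothing else is named. Across the four computed saddle points, in rising order of the barrier in electronic energy above the reactant at its lowest located minimum at ωB97M-V/def2-TZVP//B3LYP-D3(BJ)/def2-SVP in the gas phase: path 3, 38.6 kcal/mol; path 1, 40.5 kcal/mol; path 4, 43.1 kcal/mol; path 2, 45.3 kcal/mol. The spread comes to a range of 6.7 kcal/mol between the lowest and the highest value of the barrier in electronic energy above the reactant at its lowest located minimum at ωB97M-V/def2-TZVP//B3LYP-D3(BJ)/def2-SVP in the gas phase in the series.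

Which path does the calculation favour? Path 3 is favoured over path 1, of the paths computed. In the calculation, the barrier in electronic energy above the reactant at its lowest located minimum at ωB97M-V/def2-TZVP//B3LYP-D3(BJ)/def2-SVP in the gas phase of path 3 lies 1.9 kcal/mol below that of path 1. For the pair on C8, the barrier in electronic energy above the reactant at its lowest located minimum at ωB97M-V/def2-TZVP//B3LYP-D3(BJ)/def2-SVP in the gas phase of path 4 lies 4.5 kcal/mol above that of path 3. With path 2 in view, the barrier in electronic energy above the reactant at its lowest located minimum at ωB97M-V/def2-TZVP//B3LYP-D3(BJ)/def2-SVP in the gas phase of path 3 lies 6.7 kcal/mol below that of path 2.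

Which of the two changing bonds has come further on each path? For the boats, at the transition state of path 2, C2-C3 is less advanced than O11-C12, and at the transition state of path 4, O11-C12 is further along than C8-C3. For the chairs, at the transition state of path 3, O11-C12 is further along than C8-C3, and at the transition state of path 1, O11-C12 is further along than C2-C3.

How do the products compare? In rising order of the reaction energy in electronic energy between the reactant and the product, each at its lowest located minimum at ωB97M-V/def2-TZVP//B3LYP-D3(BJ)/def2-SVP in the gas phase: path 3, 8.2 kcal/mol, and path 4, 8.2 kcal/mol, about the same; path 1, 9.5 kcal/mol, and path 2, 9.5 kcal/mol, about the same. Does the reaction energy go along with the barrier here? Among the four paths, in three of the four pairs that differ in both, the lower barrier in electronic energy above the reactant at its lowest located minimum at ωB97M-V/def2-TZVP//B3LYP-D3(BJ)/def2-SVP in the gas phase goes with the lower reaction energy between the reactant and the product, each at its lowest located minimum, in the other one with the higher; in two further pairs the barrier differs though the reaction energy does not. Now the O11-C12 distance at the transition state. Among the four paths, in every pair that differs in both, the lower barrier in electronic energy above the reactant at its lowest located minimum at ωB97M-V/def2-TZVP//B3LYP-D3(BJ)/def2-SVP in the gas phase goes with the shorter O11-C12 distance at the transition state; in two further pairs the barrier differs though that distance does not.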